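In the labelled reaction `COC(=O)[C:3]1=[CH:9][C@H:8]2[C@@H](C(=O)C(F)(F)F)C[C@@H:5]1[O:2][C:1]2=O>>COC(=O)[C:3]1=[CH:5]C[C@H](C(=O)C(F)(F)F)[CH:8]=[CH:9]1.O=[C:1]=[O:2]` an ester group sits on C3, which is joined by a double bond to C9. C9 is bonded to C8, and C8 carries the carbonyl carbon C1. C1 is bonded to the ring oxygen O2, and O2 is bonded to C5, so a bridge of two atoms spans C8 and C5. C5 is bonded directly to C3. The trifluoroacetyl group stands on the ring carbon next to C8, and a methylene group links that carbon to C5. The ring of carbon atoms in the reactant has six members.

As drawn, from left to right, this step is a retro-Diels-Alder loss of carbon dioxide from the bicyclic adduct of a 2-pyrone and an alkene.

As drawn, C8-C1 and C5-O2 break. C8-C9 rises to a double bond, C3-C5 rises to a double bond, and C9-C3 drops to a single bond. O2-C1 rises to a double bond as C1 and O2 leave as carbon dioxide.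

From these structures the forecaster reasoned that C5-O2 would be the weaker and more polar of the two breaking bonds. Stretching it should let the oxygen hold its electrons and should give C5 allylic character through C3 and C9. The ester group on C3 should disfavour positive character there, but the ring oxygen should still dominate. The forecaster concluded that C5-O2 would lengthen first and that C8-C1 would follow. It expected a single continuous stage with one transition state and no intermediate. The forecaster reasoned that the height of the barrier would come from the carbon-carbon bond that had to break. The forecaster thought that the step would release energy, and it concluded that the transition state would be central.

For everything that comes next, energies are given in electronic energy at B3LYP-D3(BJ)/def2-SVP in the gas phase, unless something else is named, and a barrier is counted from the minimum at the reactant end of the path. The bond orders are of Wiberg's kind, in the IAO basis. For C8-C1 and C5-O2, 2% into the stretch of the path in which the bonds change, the electronic energy at B3LYP-D3(BJ)/def2-SVP in the gas phase stands at 7.6 kcal/mol above the minimum at the reactant end of the path; C8-C1 is 1.55 Å long (bond order 0.90), C5-O2 is 1.60 Å long (0.82).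

Where does the transition state lie? The transition state lies at 52% of the stretch of the path in which the bonds change. The blind forecast that the transition state would be central holds: the two breaking bonds have made 55% of their change in bond order at the transition state, on average: by that measure (under 40% early, over 60% late) it is central; where it lies on the way, in per cent of the stretch, is another measure.

How high is the barrier? The calculation gives a barrier of 37.6 kcal/mol in electronic energy above the minimum at the reactant end of the path at ωB97M-V/def2-TZVP//B3LYP-D3(BJ)/def2-SVP in the gas phase. Beside it stands a barrier of 31.2 kcal/mol in electronic energy above the minimum at the reactant end of the path at B3LYP-D3(BJ)/def2-SVP in the gas phase. The blind forecast of 30.0 kcal/mol for the barrier in electronic energy above the minimum at the reactant end of the path at B3LYP-D3(BJ)/def2-SVP in the gas phase lies 1.2 kcal/mol under the calculated value and counts as a hit.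

Do the two breaking bonds change together or one after the other? The blind forecast that C5-O2 would change before C8-C1 along the path holds: along the path C8-C1 lags behind C5-O2. C5-O2 reaches half of its change at 39% of the stretch of the path in which the bonds change, and C8-C1 reaches half of its change at 57% of that stretch.

What do C8-C1 and C5-O2 look like at the transition state? 52% into the stretch of the path in which the bonds change, the electronic energy at B3LYP-D3(BJ)/def2-SVP in the gas phase stands at 31.2 kcal/mol above the minimum at the reactant end of the path; C8-C1 is 1.84 Å long (bond order 0.54), C5-O2 is 2.14 Å long (0.28). At 52% of that stretch the path is not yet at its end: the energy there lies 39.8 kcal/mol above the minimum at the product end of the path. The calculation assigns the step a reaction energy of -8.6 kcal/mol in electronic energy between the minima at the two ends of the path at B3LYP-D3(BJ)/def2-SVP in the gas phase.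

How many stages does the path run through? The blind forecast that the path would run in one stage holds: the path has a single stage.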